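`CCC[C:9]#[N+:2][S-:5].C[C:8](CC#N)=[CH2:4]`

Both reactions keep the same alkene, `[CH2:4]=[C:8](C)CC#N`, with its methyl group and its cyanomethyl arm on C8 and its bare methylene end at C4. Both also keep the same reacting chain of three atoms, C9, N2 and S5, with the positive formal charge on N2 and the negative one on S5. The propyl member shows what has to happen: `CCC[C:9]#[N+:2][S-:5].C[C:8](CC#N)=[CH2:4]>>CCC[C:9]1=[N:2][S:5][CH2:4][C@@:8]1(C)CC#N`. Two bonds form, C9-C8 and S5-C4, while C8-C4 drops to a single bond and C9-N2 goes from a triple bond to a double bond as drawn.

What differs is one group, the one on C9: propyl in `CCC[C:9]#[N+:2][S-:5]`, (methoxycarbonyl)methyl in `COC(=O)C[C:9]#[N+:2][S-:5]`. C9 gains a bond in this step, and the varied group is attached straight to it. Nothing else in the two pairs of reactants has been touched.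

A sceptic has to ask several things at this point. Does the change on C9 alter the barrier at all, and by how much? Does it reach only the bond that forms at C9, or also S5-C4 at the other end of the chain? Does it change where the step ends?

The barrier is the first thing to pin down, and it needs a convention: barriers are counted from the separated molecules; unless something else is named they are given in electronic energy, in the gas phase, at ωB97M-V/def2-TZVP//B3LYP-D3(BJ)/def2-SVP. Going from the (methoxycarbonyl)methyl member to the propyl member raises the barrier in electronic energy above the separated molecules at ωB97M-V/def2-TZVP//B3LYP-D3(BJ)/def2-SVP in the gas phase by 2.9 kcal/mol, from 9.7 kcal/mol to 12.6 kcal/mol.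

A gap between two barriers is a pair of energies, and it has yet to be traced to any structure. What has to be known next is how each transition state looks, bond by bond, and that calls for a measure of progress: bond orders are Wiberg bond orders in the IAO basis, at B3LYP-D3(BJ)/def2-SVP. The varied group sits on C9, and the bond to ask about is C9-C8. The companion question concerns S5-C4. How long is each of them in the two transition states, and what share of its change in bond order has each made? The two members are about the same in the C9-C8 distance, the S5-C4 distance, the share of its change in bond order that C9-C8 has made and the share of its change in bond order that S5-C4 has made, all at the transition state.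

That leaves each member on its own. Which of the two new bonds has come further in the propyl member? At the transition state of the propyl member, S5-C4 and C9-C8 are about equally far along. And in the (methoxycarbonyl)methyl member? S5-C4 and C9-C8 are about equally far along at the transition state of the (methoxycarbonyl)methyl member. One more question concerns the position of the saddle point on the path, towards the reactants or towards the products. The transition state is early in both members.

Then the end of the step. Each member closes a five-membered ring, drawn as `CCCC1=NSC[C@@]1(C)CC#N` and `COC(=O)CC1=NSC[C@]1(C)CC#N`. What energy separates these products from their own starting molecules? The reaction energy in electronic energy between the separate, relaxed molecules of the two sides at ωB97M-V/def2-TZVP//B3LYP-D3(BJ)/def2-SVP in the gas phase for the (methoxycarbonyl)methyl member, -54.8 kcal/mol, is lower than that for the propyl member, -49.3 kcal/mol.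

One doubt remains, about the barriers themselves: does their order stay when the energies come from the level of the optimised geometries? The barrier in electronic energy above the separated molecules at B3LYP-D3(BJ)/def2-SVP in the gas phase for the (methoxycarbonyl)methyl member, 3.4 kcal/mol, is lower than that for the propyl member, 6.9 kcal/mol.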